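Question: for the step `[H]/[N:9]=[C:2](\[C:7](N)=O)[CH:4]=[C:1](N)N>>N[C:7](=O)[C:1](N)(N)[CH:4]=[C:2]=[NH:9]`, describe what changes and state how high the barrier comes out at each level applied to the same set of optimised structures.

Answer. Start with the groups around the reacting atoms in the reactant `[H]/[N:9]=[C:2](\[C:7](N)=O)[CH:4]=[C:1](N)N`. C2 is the imine carbon: it is double-bonded to N9, which bears one hydrogen, and it carries the carboxamide carbon C7 and the methine carbon C4. C4 is double-bonded to C1, and C1 bears two amino groups. In the product `N[C:7](=O)[C:1](N)(N)[CH:4]=[C:2]=[NH:9]` the carboxamide group stands on C1, beside the two amino groups, and C4, C2 and N9 make a chain of two cumulated double bonds that ends in an N-H group.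

Reading the two drawings against each other, the carboxamide group moves along the carbon chain. C7-C1 forms. C7-C2 breaks. C2-C4 rises to a double bond. C1-C4 drops to a single bond. At the saddle point, four of the five labelled atoms form a ring, and one bond that changes lies outside it: C2-N9, which is drawn double on both sides and changes only in its computed order.

Two things are open. How high is the barrier for moving the carboxamide group in this way? By how much does the number differ among the levels applied?

On conventions, what follows is electronic energy at B3LYP-D3(BJ)/def2-SVP in the gas phase wherever nothing else is named, with each barrier counted from the minimum at the reactant end of the path. For the climb at the geometry's own level the calculation finds a barrier in electronic energy above the minimum at the reactant end of the path at B3LYP-D3(BJ)/def2-SVP in the gas phase that comes to 68.4 kcal/mol. The two minima are separated by a 27.9 kcal/mol reaction energy in electronic energy between the minima at the two ends of the path at B3LYP-D3(BJ)/def2-SVP in the gas phase.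

Every other level is a single point on these optimised structures. Take the level without the dispersion term next, in the same basis set. Here the result is a barrier in electronic energy above the minimum at the reactant end of the path at B3LYP/def2-SVP//B3LYP-D3(BJ)/def2-SVP in the gas phase that comes to 69.5 kcal/mol, and going from B3LYP-D3(BJ)/def2-SVP to B3LYP/def2-SVP//B3LYP-D3(BJ)/def2-SVP, in electronic energy in the gas phase, raises the barrier, counted from the minimum at the reactant end of the path, by 1.1 kcal/mol. The end points differ by a 28.9 kcal/mol reaction energy in electronic energy between the minima at the two ends of the path at B3LYP/def2-SVP//B3LYP-D3(BJ)/def2-SVP in the gas phase.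

Then come the two levels in the triple-zeta basis set. One of them yields a barrier in electronic energy above the minimum at the reactant end of the path at M06-2X/def2-TZVP//B3LYP-D3(BJ)/def2-SVP in the gas phase that comes to 72.4 kcal/mol. As for the shift, going from B3LYP-D3(BJ)/def2-SVP to M06-2X/def2-TZVP//B3LYP-D3(BJ)/def2-SVP, in electronic energy in the gas phase, raises the barrier, counted from the minimum at the reactant end of the path, by 4.0 kcal/mol. Between the minima it has a 22.0 kcal/mol reaction energy in electronic energy between the minima at the two ends of the path at M06-2X/def2-TZVP//B3LYP-D3(BJ)/def2-SVP in the gas phase.

The remaining level returns a barrier in electronic energy above the minimum at the reactant end of the path at ωB97M-V/def2-TZVP//B3LYP-D3(BJ)/def2-SVP in the gas phase that comes to 71.5 kcal/mol. With it goes a 22.0 kcal/mol reaction energy in electronic energy between the minima at the two ends of the path at ωB97M-V/def2-TZVP//B3LYP-D3(BJ)/def2-SVP in the gas phase. Against the geometry's own level, going from B3LYP-D3(BJ)/def2-SVP to ωB97M-V/def2-TZVP//B3LYP-D3(BJ)/def2-SVP, in electronic energy in the gas phase, raises the barrier, counted from the minimum at the reactant end of the path, by 3.1 kcal/mol.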